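`O=[C:1]=[N:6][CH:3]1[O:2][CH2:4]1`

An isocyanate group sits on C3 through its nitrogen N6. C3 belongs to a three-membered ring with O2 and C4, and C4 carries H4. The step as drawn is `O=[C:1]=[N:6][CH:3]1[O:2][CH2:4]1>>O=[CH:1]/[N:6]=[CH:3]\[CH:4]=[O:2]`. C1-H4 forms, and C4-H4 and C3-O2 break. C4-O2 rises to a double bond, C3-N6 rises to a double bond, and C1-N6 drops to a single bond. At the transition state the reacting atoms form a ring of six atoms.

From the structures one would expect the ring to be the weak point of the molecule. The forecaster reasoned that the lone pair on N6 should help C3 as C3-O2 starts to lengthen. The forecaster expected C3-O2 to change before C1-H4. The forecaster reasoned that the linear isocyanate group would have to bend for C1 to reach H4, and that this should cost geometry. The forecaster concluded that the path should run in two stages, with ring opening on the way up and hydrogen transfer completing afterward. It judged that the transition state should be central, since bond breaking would have gone ahead of bond forming. Opening the ring and a good hydride acceptor at C1 should lower the cost, but a bending isocyanate group with no outside help should keep the barrier from being cheap.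

Barriers are counted from the minimum at the reactant end of the path; unless something else is named they are given in electronic energy, in the gas phase, at B3LYP-D3(BJ)/def2-SVP. The bond orders are of Wiberg's kind, in the IAO basis and the charges are IAO charges.

Where do C1-H4, C4-H4 and C3-O2 stand on the climb? At 25% of the stretch of the path in which the bonds change the electronic energy at B3LYP-D3(BJ)/def2-SVP in the gas phase is 29.8 kcal/mol above the minimum at the reactant end of the path, with C1-H4 at 2.21 Å (bond order 0.01), C4-H4 at 1.12 Å (0.91), C3-O2 at 1.84 Å (0.70).

How high is the transition state? The climb comes out as a barrier in electronic energy above the minimum at the reactant end of the path at B3LYP-D3(BJ)/def2-SVP in the gas phase that comes to 51.4 kcal/mol. Beside that figure stands a barrier in electronic energy above the minimum at the reactant end of the path at ωB97M-V/def2-TZVP//B3LYP-D3(BJ)/def2-SVP in the gas phase that comes to 57.5 kcal/mol. The blind forecast of 33.0 kcal/mol for the barrier in electronic energy above the minimum at the reactant end of the path at B3LYP-D3(BJ)/def2-SVP in the gas phase lies 18.4 kcal/mol under the calculated value.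

Where does the transition state lie? The transition state comes at 62% of the stretch of the path in which the bonds change. The blind forecast that the transition state would be central holds: judged by how far the bond changes have come, the transition state is central.

Do the bonds change together or one after the other? The forecast that C3-O2 would change before C1-H4 along the path has the numbers leaning its way: they put C3-O2 ahead, though not by enough on every measure for a firm call. C3-O2 reaches half of its change at 51% of the stretch of the path in which the bonds change, C4-H4 reaches half of its change at 67% of that stretch, and C1-H4 reaches half of its change at 69% of that stretch. At the transition state, C3-O2 is further along than C4-H4, and at the transition state, C1-H4 is less advanced than C3-O2.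

What form does the path take as a whole? The blind forecast that the path would run in two stages does not hold: the path has a single stage.

The next bonds to look at are C1-H4 and C4-H4, with C3-O2 beside them. At 75% of the stretch of the path in which the bonds change the electronic energy at B3LYP-D3(BJ)/def2-SVP in the gas phase is 42.8 kcal/mol above the minimum at the reactant end of the path, with C1-H4 at 1.30 Å (bond order 0.60), C4-H4 at 1.55 Å (0.26), C3-O2 at 2.08 Å (0.19).

At 75% of that stretch the path is not yet at its end: the energy there lies 41.8 kcal/mol above the minimum at the product end of the path. The calculation gives a reaction energy in electronic energy between the minima at the two ends of the path at B3LYP-D3(BJ)/def2-SVP in the gas phase that comes to 1.0 kcal/mol.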